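Take nothing on trust, and begin at the reactant end of the path, with only the drawings to go on. `[F:9][C:2][F:3]` is a single carbon, C2, holding F9 and F3; count its neighbours and you find two. `CC[C:7]#[C:8]C(C)(C)C` is a chain with a triple bond between C7 and C8. C7 carries an ethyl group, C8 a tert-butyl group, and neither carbon bears a hydrogen. At this end C2 has no bond to C7 and no bond to C8.

The step as drawn is `[F:9][C:2][F:3].CC[C:7]#[C:8]C(C)(C)C>>CC[C:7]1=[C:8](C(C)(C)C)[C@:2]1([F:9])[F:3]`. As drawn, from left to right, this step is an addition of a singlet carbene to an alkyne (a cyclopropene forms). The product `CC[C:7]1=[C:8](C(C)(C)C)[C:2]1([F:9])[F:3]` has a three-membered ring. Read it atom by atom: C2 now has bonds to C7 and to C8, and C7 and C8 stay joined. Two bonds form, C2-C7 and C2-C8, and none breaks as drawn. C7-C8 is drawn triple on the left and double on the right. F9 and F3 stay on C2, the ethyl group stays on C7, and the tert-butyl group stays on C8.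

That much the drawing guarantees, and it stops there. It does not say how high the way across stands, nor where the atoms are when the energy peaks. Those are matters for the calculation, and each of its claims has to face a plain question. Any figure from here on needs its terms: unless something else is named, an energy here is an electronic energy at B3LYP-D3(BJ)/def2-SVP in the gas phase, and a barrier is counted from the complex of the two partners. By bond order is meant the Wiberg bond order in the IAO basis, by charge the IAO charge.

Where on the path does the transition state lie? The transition state lies at 40% of the stretch of the path in which the bonds change. What do C2-C7 and C2-C8 measure there? At 40% of the stretch of the path in which the bonds change the electronic energy at B3LYP-D3(BJ)/def2-SVP in the gas phase is 5.5 kcal/mol above the complex of the two partners, with C2-C7 at 2.48 Å (bond order 0.29), C2-C8 at 2.02 Å (0.37). How high is that saddle point, then? The calculation gives a barrier of 5.5 kcal/mol in electronic energy above the complex of the two partners at B3LYP-D3(BJ)/def2-SVP in the gas phase. Beside it stands a barrier of 9.1 kcal/mol in electronic energy above the complex of the two partners at ωB97M-V/def2-TZVP//B3LYP-D3(BJ)/def2-SVP in the gas phase. How far have the bond changes come at that saddle point? Judged by how far the bond changes have come at the transition state, 31% on average (under 40% early, over 60% late), the transition state is early; the per cent of the stretch says where it lies on the way, which is another measure. The path has a single stage.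

Stay with C2, C7 and C8. What do C2-C7 and C2-C8 measure near the close of the stretch? At 97% of the stretch of the path in which the bonds change the electronic energy at B3LYP-D3(BJ)/def2-SVP in the gas phase is 23.8 kcal/mol below the complex of the two partners, with C2-C7 at 1.67 Å (bond order 0.85), C2-C8 at 1.42 Å (1.04). The point at 97% of that stretch is not the path's end: its energy stands 28.3 kcal/mol above the minimum at the product end of the path. The step as a whole comes with a reaction energy in electronic energy between the minima at the two ends of the path at B3LYP-D3(BJ)/def2-SVP in the gas phase that comes to -52.1 kcal/mol.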